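Bonds to make and break in `C[C:4]#[N+:2][C-:8](Oc1ccccc1)[CH:7]=[CH2:5]>>C[C:4]1=[N:2][C:8](Oc2ccccc2)=[CH:7][CH2:5]1`: C4-C5 has to be made, and none has to be broken. Notes on the starting molecule: it is an open-chain nitrile ylide carrying formal charges, plus on N2 and minus on C8. C4 bears a methyl group and is triply bonded to N2. N2 is joined to C8, and C8 carries a phenoxy group through oxygen, plus the vinyl unit. In that vinyl unit C7 has one hydrogen and is double-bonded to the methylene end C5, which has two. The chain ends to keep an eye on are C4 and C5, with N2, C8 and C7 lying between them. As C4-C5 forms, the chain closes on itself. In the same step C7-C5 drops to a single bond and C8-C7 rises to a double bond. The product is a neutral five-membered ring with one nitrogen atom, and both formal charges are gone. C4 now has a double bond to N2 and a single bond to C5, and C5 is a ring methylene.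
Of this reaction's class 42 reactions are computed by us and summarised on a card (the numbers of one class's reactions, counted together); each is, as drawn, a 1,5-electrocyclisation of a C-vinyl nitrile ylide; without exception they start from a C-vinyl nitrile ylide with methyl on the nitrile carbon and a second group on the carbanion carbon. Electronic energies throughout, at ωB97M-V/def2-TZVP//B3LYP-D3(BJ)/def2-SVP in the gas phase; barriers are measured from the minimum at the reactant end of the path. On the card the middle eight tenths of the barriers run from 7.8 kcal/mol to 9.3 kcal/mol, around a median of 8.9 kcal/mol. As an estimate for a member left out, the median of the others has a mean absolute error of 0.4 kcal/mol; for 98% of the members it lies within two kcal/mol. The estimate for this reaction is 8.9 kcal/mol: the median of the members beside it. This reaction's own calculation finds a barrier of 8.0 kcal/mol. That lies inside the span of the card's middle eight tenths. The estimate is 0.9 kcal/mol too high; this miss is larger than the card's mean error, 0.4 kcal/mol. At the saddle point, in eight of ten of the card's reactions C4-C5 measures between 2.41 Å and 2.47 Å; the card's estimate is 2.43 Å, the calculated length 2.48 Å.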